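`O[C@@](c1ccccc1)(C1CCC1)[C:2](CN1CCNCC1)=[O:5].[IrH+:7]<-1<-2<-3<-45(<-[c]6(C)[c]4([c]1(C)[c-]3([c]26C)C)C)<-[NH2:6]CC[N:3]5S(=O)(=O)c1ccc(cc1)C`

The groups on Ir7 that take part in this step are a hydride, H7, and an amine nitrogen, N6, which carries H6: `O[C@@](c1ccccc1)(C1CCC1)[C:2](CN1CCNCC1)=[O:5].[IrH+:7]<-1<-2<-3<-45(<-[c]6(C)[c]4([c]1(C)[c-]3([c]26C)C)C)<-[NH2:6]CC[N:3]5S(=O)(=O)c1ccc(cc1)C>>O[C@@](c1ccccc1)(C1CCC1)[C@H:2](CN1CCNCC1)[OH:5].[Ir+:7]1<-2<-3<-4<-5([NH:6]CC[N:3]1S(=O)(=O)c1ccc(C)cc1)<-[c]1([c-]2(C)[c]3([c]4([c]15C)C)C)C`. What happens here is the reduction of a carbonyl group by an iridium hydride and the amine bound beside it. In the starting complex Ir7 bears pentamethylcyclopentadienyl and a tosylated ethylenediamine, and its sulfonamide nitrogen N3 and amine nitrogen N6 form a ring of five atoms with the metal. The origin of the energies and geometries is OrbMol v2, which is a neural network potential. Arrows in the drawing mark atoms through which ligands lend electrons to the metal, and arrows from neighbouring carbons stand together for one side-on hold. The charges drawn on the metal and on its ring cancel, and the complex is neutral, and the two molecules form a single complex at the start and at the end.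

The partner of the metal complex is a ketone, with carbonyl carbon C2 double-bonded to O5. On one side C2 bears a carbon that holds a hydroxyl group, a phenyl ring and a cyclobutyl ring. On the other side it bears a methylene group that ends in an aliphatic ring with two nitrogens. The ketone becomes a secondary alcohol at C2, and the metal ends without its hydride, with N6 carrying one hydrogen. By the drawing, C2-H7 and O5-H6 form, and Ir7-H7 and N6-H6 break.

The drawing leaves several matters open. Do the two hydrogens cross in one passage, or does each have a stage of its own? How far has each one travelled at the transition state? How much of the carbonyl bond remains there? What happens to the contacts between the metal and its two nitrogens? How tall is the barrier, and where does the end lie relative to the start?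

Ir7-H7 is 1.60 Å in the first minimum and 1.93 Å at the transition state, and N6-H6 is 1.02 Å in the first minimum and 1.12 Å at the saddle. The hydride still bridges metal and carbon at the transition state, nearer to carbon, while the proton is on the move. The angle N6-H6-O5 is 164° in the transition state, and the saddle-point length of O5-H6 is left out, as the method fixes it less well. C2-H7 passes from 1.27 Å at the saddle point to 1.10 Å in the second minimum, and O5-H6 is 0.98 Å in the second minimum. O5-C2 is 1.21 Å in the first minimum, 1.31 Å at the saddle and 1.41 Å in the second minimum. Ir7-N6 is 2.10 Å in the transition structure, against 2.14 Å in the first minimum and 1.99 Å in the second minimum, and at the transition state Ir7-N3 stands at 2.08 Å; it is 2.12 Å in the first minimum and 2.01 Å in the second minimum.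

OrbMol v2 aims to copy ωB97M-V/def2-TZVPD, and a small network trained at that level on similar steps corrected its electronic energies. Zero-point energy is missing from the electronic energies, while a hydrogen moves in this step. Barriers are counted from the first minimum, in gas-phase electronic energy. The step passes over a barrier of 23.9 kcal/mol. A single arrangement and conformer of the partners was followed, and a lower one is not ruled out. Counted from the start, the final form is 2.7 kcal/mol higher, and that end point faces a return barrier of 21.2 kcal/mol.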